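The bonds to make and break all stand in one line: `CC(=O)N(C)[C:2]1=[CH:9][C@@H:8](C)[S:7](=O)(=O)[CH2:1]1>>CC(=O)N(C)[C:2](/[CH:9]=[CH:8]/C)=[CH2:1].O=[S:7]=O`. Two bonds break, both at sulfur: C8-S7 breaks and C1-S7 breaks. No new bond forms between atoms that were apart. The rest is a change of bond order along the carbon chain: C8-C9 rises to a double bond, C2-C1 rises to a double bond, and C9-C2 drops to a single bond.

Look at the starting material, `CC(=O)N(C)[C:2]1=[CH:9][C@@H:8](C)[S:7](=O)(=O)[CH2:1]1`. It is a five-membered ring of four carbons and one sulfur, with two oxygens on the sulfur. C1 is a methylene group between the sulfur and C2. C2 carries the amide nitrogen, which also bears a methyl group and an acetyl group. C9 carries one hydrogen and is double-bonded to C2. C8 joins C9 to the sulfur, carries a methyl group and one hydrogen, and is the one stereocentre as drawn.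

Now take the sulfur out, with both its oxygens. What remains is a chain of four carbons, C1, C2, C9 and C8, and the way to draw it with every valence filled is with C1 and C2 double-bonded, C9 and C8 double-bonded, and a single bond between C2 and C9. The sulfur leaves as sulfur dioxide, `O=S=O`, a neutral molecule. The carbon part is the diene `[CH2:1]=[C:2](/[CH:9]=[CH:8]/C)N(C)C(C)=O`: C1 is a terminal methylene group, C2 still bears the nitrogen, and C8 bears its methyl group on a double bond drawn trans. C8 is no stereocentre in the product. Both carbon-sulfur bonds belong to the same step, with one saddle point between the ring and the two products.

How high is the barrier to this step?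

Each number in a solvent rests on single points at the gas-phase geometries, in electronic energy at B3LYP-D3(BJ)/def2-SVP, and is set against the gas phase; the barrier is counted from the minimum at the reactant end of the path; up to 0.5 kcal/mol counts as about the same. The calculation gives this extrusion a barrier of 19.2 kcal/mol in the gas phase. The conductor-like model raises the barrier by 0.1 kcal/mol in acetonitrile and raises it by 0.1 kcal/mol in toluene: both count as about the same as in the gas phase. SMD raises the barrier by 0.2 kcal/mol in acetonitrile and raises it by 0.2 kcal/mol in toluene: both count as about the same as in the gas phase. Which of the two continuum models is used, the conductor-like one or SMD, moves the barrier by no more than 0.5 kcal/mol for either solvent. By charge is meant the IAO charge. The labelled atoms are C1, C2, C8, C9 and S7, the ring atoms of the drawn reactant; at them C8-S7 breaks, C1-S7 breaks, C8-C9 rises to a double bond, C2-C1 rises to a double bond and C9-C2 drops to a single bond. Signs aside, the labelled atoms bear 0.61 e less charge at the transition state than at the reactant end of the path. Of every 100 steps computed alike whose labelled atoms bear over 0.10 e less charge, signs aside, at the transition state, acetonitrile in the conductor-like model lowers the barrier in 31, leaves it about the same in 37 and raises it in 32: this step is one of the 37 with about the same barrier; in SMD acetonitrile leaves this step's barrier about the same. With the geometries unchanged, a better level, ωB97M-V/def2-TZVP, gives this step a gas-phase barrier of 32.6 kcal/mol.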